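Both paths start from one skeleton and make the same changes to it, and that shared ground has to be read off the drawings before anything is asked of the calculation. For the E-alkene path the reaction is drawn as `C[C@@H:6]1[C:1](=O)[CH:4]=[C:3]1C(F)(F)F>>C/[CH:6]=[C:3](/C(F)(F)F)[CH:4]=[C:1]=O`. For the Z-alkene path it is drawn as `C[C@H:6]1[C:1](=O)[CH:4]=[C:3]1C(F)(F)F>>C/[CH:6]=[C:3](\C(F)(F)F)[CH:4]=[C:1]=O`.

Take the reactant atom by atom. Its ring has four members: C1, C4, C3 and C6. C1 carries the carbonyl oxygen, C3 carries the trifluoromethyl group, C4 carries one hydrogen, and C6 carries the methyl group and one hydrogen. The ring double bond joins C3 and C4.

Now read across the arrow. C1-C6 breaks, and the ring opens. C1-C4 rises to a double bond. C4-C3 drops to a single bond. C3-C6 rises to a double bond. One bond breaks and none forms, and an open chain stands where the ring stood: C6, C3, C4, C1 and then the oxygen, with a ketene at its end. C3 keeps the trifluoromethyl group and C6 keeps the methyl group.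

If the bonds are the same on both paths, what separates them? The drawings differ in the name of the new alkene across C3-C6, E on one path and Z on the other. The reactants are drawn as mirror images, but the handedness marked at C6 is arbitrary: either enantiomer can take either path.

A sceptic has several things to establish here. Where on its path does each saddle point stand? How long is the breaking bond there, and do the two paths differ in it at all? How high is each barrier? How do the products compare with the reactants? Does the gap between the barriers depend on the level of the energies?

Progress along a bond needs a measure: the bond orders are of Wiberg's kind, in the IAO basis, at B3LYP-D3(BJ)/def2-SVP. Where, then, do the saddle points stand? In the calculation, the transition state is central in both paths. And the breaking bond itself? The two paths are about the same in the C1-C6 distance and the share of its change in bond order that C1-C6 has made, all at the transition state.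

Next come the heights. Any height needs a stated convention: unless something else is named, an energy here is an electronic energy at ωB97M-V/def2-TZVP on geometries from B3LYP-D3(BJ)/def2-SVP in the gas phase and a barrier is counted from the reactant at its lowest located minimum. What does each path come to from its reactant? As computed, from the E-alkene path to the Z-alkene path the barrier in electronic energy above the reactant at its lowest located minimum at ωB97M-V/def2-TZVP//B3LYP-D3(BJ)/def2-SVP in the gas phase goes down by 3.8 kcal/mol, from 32.0 kcal/mol to 28.2 kcal/mol. What does that gap say about the fork? In the calculation, the Z-alkene path is favoured over the E-alkene path, of the paths computed.

Barriers cover only the climb to the saddle point. How do the products stand against their reactants? The reaction energy in electronic energy between the reactant and the product, each at its lowest located minimum at ωB97M-V/def2-TZVP//B3LYP-D3(BJ)/def2-SVP in the gas phase on the E-alkene path, -4.5 kcal/mol, is lower than that on the Z-alkene path, -2.1 kcal/mol.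

One check remains. The saddle points also have energies at the level that supplied their geometries. How do the two barriers read there? The barrier in electronic energy above the reactant at its lowest located minimum at B3LYP-D3(BJ)/def2-SVP in the gas phase on the E-alkene path, 29.0 kcal/mol, is higher than that on the Z-alkene path, 24.8 kcal/mol.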